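`C[C:9]#[N+:7][S-:3].CCN(C)[C:2]#[N:1]>>CCN(C)[c:2]1[s:3][n:7][c:9](C)[n:1]1`

`C[C:9]#[N+:7][S-:3].CC(C)N(C)[C:2]#[N:1]>>CC(C)N(C)[c:2]1[s:3][n:7][c:9](C)[n:1]1`

The pair shown is made of two reactions of a single class: each time, from left to right as drawn, a 1,3-dipolar cycloaddition of a nitrile sulfide to a cyano group.

The ethyl member and the isopropyl member differ at a single place: the ethyl group on the amine nitrogen of the ethyl member is an isopropyl group in the isopropyl member. The left-hand side of each reaction holds two separate molecules. One of them, the same in both reactions, is the nitrile sulfide: a chain of S3, N7 and C9 with a triple bond C9-N7, a methyl group on C9, a formal positive charge on N7 and a formal negative charge on S3. The other carries the cyano group, with C2 triple-bonded to N1 and attached to an amine nitrogen that also bears a methyl group and the varied group. The right-hand side of each reaction is a single uncharged molecule with a five-membered ring. Its ring atoms are C2, S3, N7, C9 and N1. Two bonds are new on this side: C9-N1 forms and S3-C2 forms. The triple bonds C9-N7 and N1-C2 are gone, and each of these atom pairs stays bonded within the ring. The varied group stands on the amine nitrogen on each side, next to C2: on the left that nitrogen is attached to the cyano carbon, on the right to the ring carbon.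

Lower means more negative or less positive, and a lower member is named only where the two differ by more than 1.0 kcal/mol; a reaction energy is, for both members, the difference between the separate, relaxed molecules of the two sides, left-hand side subtracted from right-hand side; the four numbers rest on the structures optimised in the gas phase; neither the kind of energy nor the level changes: each number is an electronic reaction energy at B3LYP-D3(BJ)/def2-SVP.

For the reaction energy in the gas phase the calculation returns -61.0 kcal/mol for the ethyl member and -59.7 kcal/mol for the isopropyl member; the ethyl member's reaction energy is the lower of the two, by 1.3 kcal/mol.

The ethyl member has a reaction energy of -53.0 kcal/mol in a conductor-like polarizable continuum model of acetonitrile, the isopropyl member one of -52.0 kcal/mol; the two differ by 1.0 kcal/mol: too close to call.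

Subtracting the ethyl member's reaction energy from the isopropyl member's gives the energy of a formal exchange: the isopropyl member's reaction forwards, the ethyl member's backwards.

Between the gas phase and the conductor-like model of acetonitrile the shifts in reaction energy are +8.0 kcal/mol for the ethyl member, +7.7 kcal/mol for the isopropyl member; the difference reads +1.3 kcal/mol in the gas phase and +1.0 kcal/mol in the conductor-like model of acetonitrile and so changes by 0.3 kcal/mol.

In this class, where 40 pairs of 30 reactions are counted, the median sizes are 4.6 kcal/mol for the shift of a reaction energy and 1.5 kcal/mol for the change of a difference; in eight pairs out of ten the change stays at 3.1 kcal/mol or less; 32 pairs can be ranked in the gas phase, and in the conductor-like model of acetonitrile the ranking is unchanged in 29, reversed in none and lost, as too close, in 3; the pairs counted for the class include this pair.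

On a further pair from this class, take the difference as it stands in the gas phase and use that value in the conductor-like model of acetonitrile: eight pairs out of ten stay within 3.1 kcal/mol; of the 32 ranked pairs the ranking survives in 29; for a single reaction energy the median shift is 4.6 kcal/mol: at least twice a difference's 1.5 kcal/mol; the accuracy of the continuum model is not what these counts test.

This pair: a change of 0.3 kcal/mol in the difference, within the 3.1 kcal/mol that covers eight pairs in ten; the ranking that can be given in the gas phase, with the ethyl member lower, is too close to call in the conductor-like model of acetonitrile.

How often such an estimate holds was counted on some computed cases of the class; for further cases it may hold less often.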